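Which bonds have to be made and broken in `C=[C:9](C/[C:2](O)=[CH:3]\C)[C:5](C)=O>>C=[C:9]1C[C:2]1(O)[CH:3](C)[C:5](C)=O`? C2-C9 and C5-C3 form, C5-C9 breaks, and C2-C3 drops to a single bond. What is called its class here: steps of two public data sets, computed anew, whose bonds form, break and change in order between the same elements and in the same pattern as this one's.

Now go through the reactant with me, and keep your eye on the four carbons C2, C3, C5 and C9. You are looking at an acyclic molecule with two carbon-carbon double bonds and a ketone. What does C2 carry? A hydroxyl group, a methylene group that links it to C9, and the double bond to C3, so this end of the molecule is an enol. And C3? It bears one hydrogen and a methyl group. Now look at C9. It carries a terminal methylene group through its double bond, the linking methylene group, and C5. What is C5? It is the carbonyl carbon of the ketone, with its oxygen and a methyl group on it, and it is attached to the chain at C9. One methylene group stands between C2 and C9, so you can count the ring that C2-C9 closes: three carbons, namely C2, C9 and that methylene group.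

What is new in the product? That three-membered ring, with the terminal double bond still on C9, and the new bond C5-C3. C2 now bears the hydroxyl group and C3 outside the ring. C3 is a saturated carbon with its hydrogen, its methyl group, C2 and the acetyl group, whose carbonyl is intact. What shape do the reacting atoms take at the saddle point? C2, C3, C5 and C9 form a ring of four atoms.

Electronic energies in the gas phase, barriers from the minimum at the reactant end of the path; both levels on geometries from B3LYP-D3(BJ)/def2-SVP. 73.0 kcal/mol at B3LYP/def2-SVP, 72.2 kcal/mol at B3LYP-D3(BJ)/def2-SVP: this step's barrier moves by -0.8 kcal/mol between the two. Among the 256 steps of its class computed alike the median move is -0.5 kcal/mol; between -1.8 kcal/mol and +0.2 kcal/mol lie eight of ten: this step lies inside that span. A small median move, -0.5 kcal/mol: what counts on a next step of this class computed alike is the allowance, 1.3 kcal/mol around the barrier at B3LYP/def2-SVP with the median added: it held in eight of ten or more of these steps. This step's own sum, 72.5 kcal/mol, misses its barrier at B3LYP-D3(BJ)/def2-SVP by 0.3 kcal/mol: within the allowance; without the median added the miss is 0.8 kcal/mol; this step is one of the 256 steps counted.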